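`N#C[C:4]1=[CH:6][CH:7]=[CH:1]C1.FC(F)(F)[CH:9]=[O:8]>>N#C[C@:4]12C[C@H:1]([CH:7]=[CH:6]1)[C@H:9](C(F)(F)F)[O:8]2`

`N#C[C:4]1=[CH:6][CH:7]=[CH:1]C1.C[CH:9]=[O:8]>>C[C@H:9]1[C@@H:1]2C[C@@:4](C#N)([CH:6]=[CH:7]2)[O:8]1`

One class holds both reactions shown: taken from left to right as drawn, either one is a hetero-Diels-Alder reaction of a diene with a heterodienophile.

Single change between the two: the group on C9, trifluoromethyl in the trifluoromethyl member and methyl in the methyl member.

Left-hand side, for both members: two separate molecules. One is a five-membered ring of carbons, made up of C4, C6, C7, C1 and an unlabelled methylene carbon between C1 and C4. It has double bonds C6-C4 and C1-C7, and a cyano group on C4. The other is an aldehyde: C9 is double-bonded to O8 and carries one hydrogen and the varied group.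

Right-hand side, for both: one bicyclic molecule. C1-C9 and C4-O8 are the two new bonds. No pair of bonded atoms comes apart; what is gone is three double bonds. C6-C4, C1-C7 and C9-O8 each drop to a single bond, and C7-C6 rises to a double bond. The new six-membered ring runs C1, C7, C6, C4, O8, C9, with the methylene carbon bridging C1 and C4.

The varied group stands on an atom whose bonds change, on both sides. On the left, C9 is the carbon of the aldehyde double bond. On the right, C9 is a ring carbon bonded to O8 and C1.

Reaction energies are ranked with their signs, the more negative being the lower, and not ranked at 1.0 kcal/mol or less apart; neither the kind of energy nor the medium changes: each number is an electronic reaction energy in the gas phase; right-hand side less left-hand side, taken between the separate, relaxed molecules of the two sides: that is either member's reaction energy; the four numbers rest on the structures optimised at B3LYP-D3(BJ)/def2-SVP.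

At B3LYP-D3(BJ)/def2-SVP, -9.5 kcal/mol is computed as the reaction energy of the trifluoromethyl member, -1.4 kcal/mol as that of the methyl member: the trifluoromethyl member is lower in reaction energy by 8.1 kcal/mol.

For the reaction energy at B3LYP-D3(BJ)/def2-TZVP the calculation returns -2.3 kcal/mol for the trifluoromethyl member and 4.5 kcal/mol for the methyl member, so that the trifluoromethyl member lies 6.8 kcal/mol lower.

The methyl member's reaction energy less the trifluoromethyl member's equals the energy of an exchange on paper, in which the methyl member's reaction runs forwards and the trifluoromethyl member's backwards.

As the level changes, the trifluoromethyl member's reaction energy shifts by +7.2 kcal/mol, the methyl member's by +5.9 kcal/mol: the difference goes from +8.1 kcal/mol to +6.8 kcal/mol, a change of 1.3 kcal/mol.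

For this class the count runs over 527 pairs, which draw on 530 reactions: a reaction energy shifts by 6.7 kcal/mol in the median, a difference by 0.4 kcal/mol (sizes only); eight in ten differences change by 1.0 kcal/mol at most; a lower member is named at B3LYP-D3(BJ)/def2-SVP in 381 pairs; at B3LYP-D3(BJ)/def2-TZVP that member stays lower in 360, gives way in 2, and the call is too close in 19; this pair was itself counted.

If a further pair from the class is to be judged, no correction is applied: the difference at B3LYP-D3(BJ)/def2-SVP is taken over at B3LYP-D3(BJ)/def2-TZVP, and eight times out of ten that misses by 1.0 kcal/mol or less; in 360 of the 381 ranked pairs the lower member stays the same; for a single reaction energy the median shift is 6.7 kcal/mol, two times the difference's 0.4 kcal/mol or more; the accuracy of either level is not what these counts test.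

Held against that rule, this pair's difference changes by 1.3 kcal/mol, outside the rule's 1.0 kcal/mol; and the trifluoromethyl member keeps the lower reaction energy from B3LYP-D3(BJ)/def2-SVP to B3LYP-D3(BJ)/def2-TZVP.

How often such an estimate holds was counted on some computed cases of the class; for further cases it may hold less often.

On the same geometries the more reliable ωB97M-V/def2-TZVP gives reaction energies of -13.3 kcal/mol for the trifluoromethyl member and -6.0 kcal/mol for the methyl member. In electronic energy the step for the methyl member is therefore downhill, not uphill.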